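Look at the reactant first, `CC(C)(C)O/[CH:5]=[CH:2]/[O:8][CH2:3][CH:7]=[CH2:6]`, and read off what sits where. O8 is an ether oxygen with two different neighbours. On one side it is tied to C2, which is doubly bonded to C5. On the other side it is tied to the methylene carbon C3, which carries the alkene C7-C6. C5 also bears a tert-butoxy group; the allyl part carries hydrogens only. Now look at the product, `CC(C)(C)O[C@H:5]([CH2:6][CH:7]=[CH2:3])[CH:2]=[O:8]`. What must happen? C5-C6 forms, and O8-C3 breaks. C2-O8 rises to a double bond, giving the aldehyde, and C3-C7 rises to a double bond, giving the new terminal alkene. C5-C2 drops to a single bond, and C7-C6 drops to a single bond. The reacting atoms form a ring of six atoms at the transition state, and on this path that ring has the boat shape.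

What would you say with the structures alone? A forecaster who saw no number tried it. The forecaster reasoned that the boat should cost extra energy over the chair alternative, and it reasoned that the tert-butoxy group on C5 would shift the barrier only slightly. It thought that the ether bond was weak and that the new carbon-carbon contact should still be long at the saddle, so the cleavage was expected to run ahead of the bond making. The forecaster pictured the saddle roughly midway between the two ends. It also expected a single continuous change with no intermediate.

Now walk along the path with me. Two conventions come first: unless something else is named, an energy here is an electronic energy at B3LYP-D3(BJ)/def2-SVP in the gas phase, and a barrier is counted from the minimum at the reactant end of the path, and bond orders are Wiberg bond orders in the IAO basis.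

Where do the two sigma bonds stand on the way up? Keep your eye on the ether oxygen and the methylene carbon, then on the two carbon termini: 23% into the stretch of the path in which the bonds change, the electronic energy at B3LYP-D3(BJ)/def2-SVP in the gas phase stands at 24.5 kcal/mol above the minimum at the reactant end of the path; C5-C6 is 2.65 Å long (bond order 0.12), O8-C3 is 1.84 Å long (0.57).

Where does the top lie? The transition state comes at 36% of the stretch of the path in which the bonds change. As to the position of that saddle, the blind forecast that the transition state would be central holds: judged by how far the bond changes have come, the transition state is central.

How high is it? The path's own summit corresponds to a barrier of 26.3 kcal/mol in electronic energy above the minimum at the reactant end of the path at B3LYP-D3(BJ)/def2-SVP in the gas phase. On the same geometries, the second level yields a barrier of 34.0 kcal/mol in electronic energy above the minimum at the reactant end of the path at ωB97M-V/def2-TZVP//B3LYP-D3(BJ)/def2-SVP in the gas phase. The blind forecast of 32.0 kcal/mol for the barrier in electronic energy above the minimum at the reactant end of the path at B3LYP-D3(BJ)/def2-SVP in the gas phase came out 5.7 kcal/mol too high.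

Which of the two sigma bonds moves first? The calculation marks two places for you: O8-C3 is half changed at 29% of the stretch of the path in which the bonds change, and C5-C6 is half changed at 60% of that stretch. Concerning the sequence, the blind forecast that O8-C3 would change before C5-C6 along the path holds: along the path C5-C6 lags behind O8-C3.

Is there any pause on the way? The forecast that the path would run in one stage holds: along the path the bonds change in one stage.

Finally, go to the product end and look once again at the two carbon termini and at the gap between the oxygen and its former methylene partner: 96% into the stretch of the path in which the bonds change, the electronic energy at B3LYP-D3(BJ)/def2-SVP in the gas phase stands at 0.9 kcal/mol above the minimum at the reactant end of the path; C5-C6 is 1.73 Å long (bond order 0.86), O8-C3 is 2.58 Å long (0.02).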